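Which bonds have to be made and broken in `CN(C)/[CH:1]=[CH:2]/COC/[CH:9]=[CH:7]/[CH:8]=[CH2:6]>>CN(C)[C@H:1]1[CH2:6][CH:8]=[CH:7][C@@H:9]2COC[C@@H:2]21`, and what stands at the reacting atoms?

The step drawn here, read from left to right, is an intramolecular Diels-Alder reaction.

Two bonds form, C6-C1 and C9-C2, and none breaks outright. C1-C2 drops to a single bond, as do C6-C8 and C7-C9, while C8-C7 rises to a double bond. The reactant is one open chain, an ether whose oxygen carries two methylene groups. One of these methylene groups is attached to C2, an end of the double bond between C1 and C2, and C1 bears the dimethylamino group. The other is attached to C9, an end of the diene, which runs C9, C7, C8, C6 and finishes in the methylene end C6. The double bond between C1 and C2 and the one between C9 and C7 are both drawn trans.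

The product is bicyclic: a six-membered carbocycle with one double bond, fused to a five-membered ring that contains the oxygen. The carbocycle consists of C1, C6, C8, C7, C9 and C2, and C9-C2 is the bond shared by the two rings. On the product side, C1 bears the dimethylamino group and one hydrogen, C2 and C9 each bear one hydrogen and a methylene group of the ether, and C6 carries two hydrogens. C1, C2 and C9 are drawn with defined configuration.

One set of geometries, optimised at B3LYP-D3(BJ)/def2-SVP, serves both levels; electronic energies in the gas phase are used throughout; by reaction energy is meant the difference between the reactant and the product, each at its lowest located minimum. This step's reaction energy is -27.2 kcal/mol at B3LYP-D3(BJ)/def2-SVP and -32.2 kcal/mol at ωB97M-V/def2-TZVP: a shift of -5.0 kcal/mol. In this class, with 360 steps counted, the median shift is -3.7 kcal/mol, with eight of ten between -4.9 kcal/mol and -2.0 kcal/mol; this step, one of those counted, lies under that span. For a further step of this class, the reaction energy at ωB97M-V/def2-TZVP is estimated as the one at B3LYP-D3(BJ)/def2-SVP less 3.7 kcal/mol, usually to within 1.7 kcal/mol, that span's farthest reach from its median; such a margin covers the move from one level to the other and says nothing of the error left at the second. Worked on this step, -27.2 kcal/mol less 3.7 kcal/mol makes -30.9 kcal/mol; the calculation at ωB97M-V/def2-TZVP has -32.2 kcal/mol, a gap of 1.3 kcal/mol, inside the margin; since the margin is the span's longer side, a step beyond the end nearer the median can still lie inside it.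

How often such an estimate holds was counted on some computed cases of the class; for further cases it may hold less often.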